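`O=[S@@:6](c1ccncc1)[O:4][CH2:2][CH:9]=[CH2:8]`

C8-S6 and C2-O4 are the two bonds to track in `O=[S@@:6](c1ccncc1)[O:4][CH2:2][CH:9]=[CH2:8]>>O=[S@:6](c1ccncc1)([CH2:8][CH:9]=[CH2:2])=[O:4]`. The step drawn here, read from left to right, is a [2,3] rearrangement of an allyl sulfinate to an allyl sulfone. In the reactant, S6 carries three groups as drawn: the pyridine ring, attached through the ring carbon opposite the nitrogen; a doubly bonded oxygen; and O4, singly bonded. O4 links S6 to the allyl chain at C2, a methylene carbon. C2 is joined to the methine carbon C9, and C9 is double-bonded to the methylene end C8, which has no bond to any heteroatom yet. In the product, S6 is a sulfone sulfur, carrying two doubly bonded oxygens, the pyridine ring and C8. The chain now reads C8, C9, C2, with C2 as the methylene end of the double bond. Bond by bond: C8-S6 forms, C2-O4 breaks, C8-C9 drops to a single bond, C9-C2 rises to a double bond and O4-S6 rises to a double bond. At the saddle point, S6, O4, C2, C9 and C8 form a ring of five atoms. Every barrier is taken from the reactant at its lowest located minimum; the level is B3LYP-D3(BJ)/def2-SVP throughout, and the kind of energy is electronic; every structure stays as optimised in the gas phase; a solvent model changes the energy alone. For this step a barrier of 36.7 kcal/mol in the gas phase stands beside one of 32.9 kcal/mol in a conductor-like polarizable continuum model of acetonitrile; the shift with the change of medium is -3.8 kcal/mol. Taking the 96 counted steps of the class together, the shift of the barrier has -3.2 kcal/mol as its median and -4.4 kcal/mol to -2.5 kcal/mol as the span of eight in ten; this step, itself counted, lies within that span. Turning to a further step of this class, its barrier in the gas phase less 3.2 kcal/mol stands for the one in the conductor-like model of acetonitrile; the margin on that is 1.2 kcal/mol, the span's greatest distance from the median; such a margin leaves the continuum model's own error aside. Carried out on this step, the rule gives 36.7 kcal/mol less 3.2 kcal/mol, that is 33.5 kcal/mol; the barrier computed in the conductor-like model of acetonitrile is 32.9 kcal/mol; the two lie 0.6 kcal/mol apart, inside the margin; without the 3.2 kcal/mol of the rule the gap is 3.8 kcal/mol.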